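Take nothing on trust but the drawing: `COc1ccc([C:2]2=[CH:8][C@H:7](C)[C:6](=[O:9])[CH2:1]2)cc1>>COc1ccc([C:2](/[CH:8]=[CH:7]/C)=[CH2:1])cc1.[C-:6]#[O+:9]`. The ketone ring has five members. A methyl group sits on C7, right beside the carbonyl carbon C6, which bears O9. C1 is a bare methylene between C6 and C2. C2 carries the methoxyphenyl group and a double bond to C8. Two bonds break, C7-C6 and C1-C6, and C6 leaves with O9 as carbon monoxide. On the product side, C7-C8 rises to a double bond. C2-C1 rises to a double bond as well. C8-C2 drops to a single bond.

The step drawn here, read from left to right, is a cheletropic loss of carbon monoxide from a cyclic ketone to a diene.

From these structures one would expect a single event. The forecaster expected one stage through one saddle point with no intermediate. The two breaking bonds were thought to differ. The forecaster reasoned that C7-C6 would be the weaker bond because C7 carries the methyl group. It expected C7-C6 to lengthen ahead of C1-C6. The forecaster reasoned that two bonds must break while the diene and the carbon-oxygen triple bond would build up only late. It thought the methyl group and the methoxyphenyl group should lower the barrier. The forecaster reasoned its way to a figure for the barrier. The forecaster judged that the transition state would be central.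

Now the test of all this. Barriers are counted from the minimum at the reactant end of the path; unless something else is named they are given in electronic energy, in the gas phase, at B3LYP-D3(BJ)/def2-SVP. Bond orders are Wiberg bond orders in the IAO basis.

Does the path break into stages? The blind forecast that the path would run in one stage holds: the path has a single stage.

What do C7-C6 and C1-C6 measure on the way up? At 26% of the stretch of the path in which the bonds change the electronic energy at B3LYP-D3(BJ)/def2-SVP in the gas phase is 36.9 kcal/mol above the minimum at the reactant end of the path, with C7-C6 at 1.90 Å (bond order 0.71), C1-C6 at 1.70 Å (0.83).

Where does the transition state lie? The transition state lies at 53% of the stretch of the path in which the bonds change. The blind forecast that the transition state would be central holds: judged by how far the bond changes have come, the transition state is central.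

How high is that saddle point? The calculation gives a 52.8 kcal/mol barrier in electronic energy above the minimum at the reactant end of the path at B3LYP-D3(BJ)/def2-SVP in the gas phase. Beside it stands a 55.0 kcal/mol barrier in electronic energy above the minimum at the reactant end of the path at ωB97M-V/def2-TZVP//B3LYP-D3(BJ)/def2-SVP in the gas phase. The blind forecast of 43.0 kcal/mol for the barrier in electronic energy above the minimum at the reactant end of the path at B3LYP-D3(BJ)/def2-SVP in the gas phase lies 9.8 kcal/mol under the calculated value.

Do C7-C6 and C1-C6 give way together or one after the other? C7-C6 reaches half of its change at 46% of the stretch of the path in which the bonds change, and C1-C6 reaches half of its change at 51% of that stretch. The blind forecast that C7-C6 would change before C1-C6 along the path stays open: the calculation does not settle it.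

What is left of C7-C6 and C1-C6 beyond the saddle point? At 97% of the stretch of the path in which the bonds change the electronic energy at B3LYP-D3(BJ)/def2-SVP in the gas phase is 38.2 kcal/mol above the minimum at the reactant end of the path, with C7-C6 at 2.65 Å (bond order 0.05), C1-C6 at 2.63 Å (0.07).

The point at 97% of that stretch is not the path's end: its energy stands 9.7 kcal/mol above the minimum at the product end of the path. Overall, there is a reaction energy in electronic energy between the minima at the two ends of the path at B3LYP-D3(BJ)/def2-SVP in the gas phase that comes to 28.5 kcal/mol. B3LYP-D3(BJ)/def2-SVP puts this step's reaction energy too high: on the same geometries ωB97M-V/def2-TZVP gives +24.0 kcal/mol.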